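`Fc1c(F)c(F)c(/[N:9]=[CH:7]/[CH:5]=[CH:3]\[CH3:8])c(F)c1F`

Groups before anything else, as drawn. N9 carries the pentafluorophenyl ring and is double-bonded to C7. C7 is joined to C5, C5 is double-bonded to C3, and C3 bears the methyl carbon C8, which holds H8, the hydrogen that moves. The step: `Fc1c(F)c(F)c(/[N:9]=[CH:7]/[CH:5]=[CH:3]\[CH3:8])c(F)c1F>>Fc1c(F)c(F)c([NH:9]/[CH:7]=[CH:5]\[CH:3]=[CH2:8])c(F)c1F`. As drawn, from left to right, this step is a [1,5] sigmatropic shift of hydrogen from a methyl group, cis to the imine carbon and facing the lone pair of nitrogen, to the nitrogen of a 1-azadiene, giving a dienamine.

Reading the two sides against each other: H8-N9 forms and H8-C8 breaks. C8-C3 rises to a double bond, C5-C7 rises to a double bond, C3-C5 drops to a single bond and C7-N9 drops to a single bond.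

From the structures one would expect H8 to bridge C8 and N9 with no prior rotation. The forecaster reasoned that the hydrogen would cross in one smooth stage. It expected the two bonds to change in the same region of the path, with neither clearly ahead of the other. The forecaster argued that a nitrogen terminus should give a stronger and more polar bond to hydrogen, which should bring the barrier below the hydrocarbon range. The forecaster thought the pentafluorophenyl group would make N9 a weaker acceptor, but it could also stabilise the partial negative charge expected on nitrogen. The imine and the dienamine should be close in energy, so the transition state should lie near the middle of the path.

Now the path. For the energies, unless the sentence names something else, read every energy as electronic energy at B3LYP-D3(BJ)/def2-SVP in the gas phase and every barrier as measured from the minimum at the reactant end of the path. By bond order is meant the Wiberg bond order in the IAO basis.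

Atoms to watch: H8, C8 and N9. At 4% of the stretch of the path in which the bonds change, the electronic energy at B3LYP-D3(BJ)/def2-SVP in the gas phase is 9.1 kcal/mol above the minimum at the reactant end of the path, with H8-N9 at 1.89 Å (bond order 0.05), H8-C8 at 1.10 Å (0.87).

Where does the transition state lie? The transition state lies at 45% of the stretch of the path in which the bonds change. The calculation gives a barrier of 28.7 kcal/mol at ωB97M-V/def2-TZVP//B3LYP-D3(BJ)/def2-SVP in the gas phase, in electronic energy, above the minimum at the reactant end of the path. The path itself has a barrier of 25.2 kcal/mol at B3LYP-D3(BJ)/def2-SVP in the gas phase, in electronic energy, above the minimum at the reactant end of the path. The blind forecast of 31.0 kcal/mol for the barrier in electronic energy above the minimum at the reactant end of the path at B3LYP-D3(BJ)/def2-SVP in the gas phase turned out 5.8 kcal/mol too high.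

How far have the bonds moved at that point? The blind forecast that the transition state would be central holds: the two forming and breaking bonds have made 51% of their change in bond order at the transition state, on average: by that measure (under 40% early, over 60% late) it is central; where it lies on the way, in per cent of the stretch, is another measure.

Do H8-N9 and H8-C8 change together or one after the other? The blind forecast that the two bonds would change together along the path is left without a verdict here. Bond by bond, H8-N9 is half changed at 45% of the stretch of the path in which the bonds change, and H8-C8 is half changed at 43% of that stretch.

On the profile as a whole, the blind forecast that the path would run in one stage holds: the path has a single stage.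

Stay with H8-C8 and H8-N9: at 48% of the stretch of the path in which the bonds change, the electronic energy at B3LYP-D3(BJ)/def2-SVP in the gas phase is 24.8 kcal/mol above the minimum at the reactant end of the path, with H8-N9 at 1.29 Å (bond order 0.49), H8-C8 at 1.43 Å (0.38).

At 48% of that stretch the path is not yet at its end: the energy there lies 24.0 kcal/mol above the minimum at the product end of the path. The step comes with a 0.8 kcal/mol reaction energy at B3LYP-D3(BJ)/def2-SVP in the gas phase, in electronic energy, between the minima at the two ends of the path.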